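In the open-chain reactant `COC(=O)[C:3](=[CH2:8])/[CH:2]=[CH:9]/COC/[CH:6]=[CH:7]/C`, a methyl ester group sits on C3, C8 is a methylene end, and a methyl group sits on C7. The product is the bicyclic ester `COC(=O)[C:3]1=[CH:2][C@@H:9]2COC[C@H:6]2[C@H:7](C)[CH2:8]1`.

The step drawn here, read from left to right, is an intramolecular Diels-Alder reaction.

The reactant holds three carbon-carbon double bonds: C8-C3 and C2-C9 are joined through the single bond C3-C2, and C7-C6 stands apart from them. A chain of three atoms, methylene, oxygen and methylene, links C9 to C6. Each of C2, C9, C6 and C7 carries one hydrogen, and C8 carries two. On the product side, two bonds are new. C8-C7 forms between the methylene end and the methyl-bearing carbon, and C9-C6 forms between the two carbons at the ends of the chain. C8-C3, C2-C9 and C7-C6 each drop to a single bond, and C3-C2 rises to a double bond, which places the ester group on an alkene carbon of the new ring. The product has a six-membered carbocycle fused to a five-membered ring that contains the oxygen atom. C9 and C6 are the two atoms shared by these rings. C9, C6 and C7 are drawn as stereocentres.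

A reaction energy is the difference between the reactant and the product, each at its lowest located minimum; the energies are electronic, in the gas phase; only the level of the energy changes: the geometries are those of B3LYP-D3(BJ)/def2-SVP.

From M06-2X/def2-TZVP to ωB97M-V/def2-TZVP this step's reaction energy goes from -35.9 kcal/mol to -39.3 kcal/mol: a shift of -3.4 kcal/mol.

In this class, with 360 steps counted, shifts run from -4.0 kcal/mol to -2.5 kcal/mol in eight cases of ten, with a median of -3.2 kcal/mol; among those counted, this step lies inside that span.

For a further step of this class, the class's rule gives its reaction energy at ωB97M-V/def2-TZVP as the one at M06-2X/def2-TZVP less 3.2 kcal/mol, with a margin of 0.8 kcal/mol, that span's farthest reach from its median; what the margin covers is the shift's spread among the counted steps, not the error of either level.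

On this step: -35.9 kcal/mol less 3.2 kcal/mol gives -39.1 kcal/mol; the calculation at ωB97M-V/def2-TZVP has -39.3 kcal/mol; the difference, 0.2 kcal/mol, is inside the margin.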